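Bonds to make and break, by atom label: read them off the drawn step, `NC[C:7](=O)[CH2:8][CH2:6][CH2:3]O>>NC[C:7](=O)[CH2:3]O.[CH2:8]=[CH2:6]`. By its class are meant the steps of two public data sets, computed anew, that share its pattern of bonds formed, broken and changed in order between the same elements. C3-C7 forms, a new carbon-carbon bond. C3-C6 breaks, and C8-C7 breaks as well. C8-C6 rises to a double bond. All four of these bonds join carbon to carbon.

The reactant `NC[C:7](=O)[CH2:8][CH2:6][CH2:3]O` is a neutral open chain of five carbons with a ketone in it, and no ring is drawn in any of the species. Reading along it from the nitrogen: a primary amino group on a methylene, that methylene on the carbonyl carbon C7, then the methylene C8, the methylene C6 and the methylene C3, which carries a primary hydroxyl group. C7 bears the carbonyl oxygen, the aminomethyl group and C8. C3 bears the hydroxyl oxygen, two hydrogens and C6. C8 and C6 each bear two hydrogens and are bonded to each other, with one further carbon neighbour apiece: C7 for C8, C3 for C6. The reacting atoms are therefore four consecutive carbons of the chain, and at the saddle point they form a ring of four atoms, running C7, C8, C6, C3.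

New in the products: C7 now bears C3 in place of C8, which makes `NCC(=O)CO` a ketone with the aminomethyl group on one side of the carbonyl carbon and a hydroxymethyl group on the other, and C8 and C6 leave as ethene, `C=C`. The amino nitrogen, the hydroxyl oxygen and the carbonyl oxygen keep every bond they hold as drawn.

On geometries from B3LYP-D3(BJ)/def2-SVP throughout: electronic energies in the gas phase, with barriers from the minimum at the reactant end of the path. +1.8 kcal/mol: by so much this step's barrier moves from M06-2X/def2-TZVP, 92.1 kcal/mol, to ωB97M-V/def2-TZVP, 93.9 kcal/mol. Of its class 413 steps are computed alike: for them that move has a median of +0.6 kcal/mol, and eight of ten lie between -0.9 kcal/mol and +1.7 kcal/mol: this step lies over the upper end of that span. For a next step of this class computed alike: add the class's median to the barrier at M06-2X/def2-TZVP and allow for 1.5 kcal/mol: in eight of ten or more of these steps the sum lay that near the barrier at ωB97M-V/def2-TZVP. On this step itself 92.1 kcal/mol with the median added gives 92.7 kcal/mol, 1.2 kcal/mol from the 93.9 kcal/mol at ωB97M-V/def2-TZVP: within that allowance; the allowance is the longer of the span's two sides, so a step beyond the span's nearer end can still lie within the allowance; with nothing added the two barriers lie 1.8 kcal/mol apart; this step is one of the 413 steps counted.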